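`FC(F)(F)[C:5]1=[C:3](C(F)(F)F)[C@:2]2(C3CC3)O[C@H:4]1[CH:8]=[CH:7]2>>FC(F)(F)[c:5]1[c:3](C(F)(F)F)[c:2](C2CC2)o[cH:4]1.[CH:7]#[CH:8]`

`FC(F)[C@@:2]12O[C@@H:4]([CH:8]=[CH:7]1)[C:5](C(F)(F)F)=[C:3]2C(F)(F)F>>FC(F)[c:2]1o[cH:4][c:5](C(F)(F)F)[c:3]1C(F)(F)F.[CH:7]#[CH:8]`

The two reactions shown share their class: either one, taken from left to right as drawn, is a retro-Diels-Alder loss of an alkyne from a 7-oxanorbornadiene to a furan.

Single change between the two structures: the group on C2, a cyclopropyl group in the cyclopropyl member and a difluoromethyl group in the difluoromethyl member. Left-hand side of each reaction: one bicyclic molecule, a six-membered carbon ring (C2, C3, C5, C4, C8, C7) with an oxygen bridging C2 and C4. Right-hand side of each: two molecules, a furan whose five-membered ring is that oxygen with C2, C3, C5 and C4, and the alkyne made of C7 and C8. Two bonds break, the same two in both members: C2-C7 and C4-C8. No new bond joins atoms that were apart on the left. Between atoms that stay bonded, the drawing changes in four places. C2-C3 and C5-C4, single on the left, are double in the furan. C3-C5, double on the left, is single in the furan. C7-C8, double on the left, is the triple bond of the alkyne. Now the position of the changed group: it sits directly on C2 on both sides. On the left, C2 is one end of the broken bond C2-C7; on the right, C2 is a furan carbon next to the ring oxygen. From C4, the end of the other broken bond, the group is separated by C2 and the oxygen.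

Either member's reaction energy is a difference between the separate, relaxed molecules of the two sides: right-hand side less left-hand side; lower means further towards the negative; at 1.0 kcal/mol or less apart, two reaction energies are too close to call; the four reaction energies are computed at B3LYP-D3(BJ)/def2-SVP for the gas phase; the four numbers rest on the structures optimised at B3LYP-D3(BJ)/def2-SVP, on which the harmonic frequencies are computed at the same level; each free energy is that of ideal gases at 1 atm and 298.15 K; both reactions split one molecule into two; the entropy gained with the new free motion enters only the free energy, with a minus sign.

The cyclopropyl member's reaction energy in electronic energy amounts to 13.4 kcal/mol, the difluoromethyl member's to 18.1 kcal/mol, so that the cyclopropyl member lies 4.7 kcal/mol lower.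

For the reaction energy in free energy the calculation returns -1.7 kcal/mol for the cyclopropyl member and 2.8 kcal/mol for the difluoromethyl member; the two differ by 4.5 kcal/mol, with the cyclopropyl member the lower.

The difluoromethyl member's reaction energy less the cyclopropyl member's equals the energy of an exchange on paper, in which the difluoromethyl member's reaction runs forwards and the cyclopropyl member's backwards.

The cyclopropyl member's reaction energy shifts by -15.1 kcal/mol between electronic energy and free energy; the difluoromethyl member's shifts by -15.3 kcal/mol; the difference reads +4.7 kcal/mol in electronic energy and +4.5 kcal/mol in free energy and so changes by 0.2 kcal/mol.

From 157 reactions of this class 202 pairs were formed and counted: by size, reaction energies shift by 15.3 kcal/mol in the median and differences change by 0.3 kcal/mol; eight in ten differences change by no more than 1.3 kcal/mol; a lower member is named in electronic energy in 108 pairs; in free energy that member stays lower in 94, gives way in none, and the call is too close in 14; that count includes this pair.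

Given a further pair from this class, carry the difference in electronic energy over unchanged; eight times out of ten the difference in free energy lies within 1.3 kcal/mol of that; the ranking is kept in 94 of 108 ranked pairs; single reaction energies are shifted at least twice as much, 15.3 kcal/mol against 0.3 kcal/mol in the median; whether the harmonic treatment is right in itself, these counts do not say.

In this pair the difference changes by 0.2 kcal/mol, within the rule's 1.3 kcal/mol; the ranking is the same both times: the cyclopropyl member lies lower in electronic energy and in free energy.

How often such an estimate holds was counted on some computed cases of the class; for further cases it may hold less often.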